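`COC[C:9]1=[C:3](C)[CH2:1][S@:6](=O)[O:8][CH2:7]1`

Two bonds have to break, C1-S6 and C7-O8, and the drawing shows what has to be made in their place: `COC[C:9]1=[C:3](C)[CH2:1][S@:6](=O)[O:8][CH2:7]1>>COC[C:9]([C:3](C)=[CH2:1])=[CH2:7].O=[S:6]=[O:8]`. As drawn, from left to right, this step is a retro-hetero-Diels-Alder loss of sulfur dioxide from a sultine to a diene.

Read the left side as a ring. Going round, C1, C3, C9, C7, O8 and S6 make a ring of six atoms, and S6 closes back onto C1. The one carbon-carbon double bond in that ring joins C3 and C9. C3 carries a methyl group, C9 carries a methoxymethyl group, and the drawing leaves both groups alone. S6 holds a second oxygen outside the ring, and it keeps that oxygen. On the right side the four carbons C1, C3, C9 and C7 stay linked as one chain, and S6 leaves with O8 and the outer oxygen as a molecule of its own. No new bond joins atoms that were apart on the left. The other changes in the drawing are these: C1-C3 rises to a double bond, C9-C7 rises to a double bond and O8-S6 rises to a double bond, while C3-C9 drops to a single bond.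

Before I treat this ring as a source of the diene, I want to see numbers. Here the level is B3LYP-D3(BJ)/def2-SVP in the gas phase, energies are told in electronic energy and a barrier is measured from the minimum at the reactant end of the path, save where something else is named. This step's numbers are for its exo transition state, which lies above the endo one. Bond orders are Wiberg bond orders in the IAO basis.

The two bonds to watch on the climb are C1-S6 and C7-O8. 23% of the way along the stretch of the path in which the bonds change, the electronic energy at B3LYP-D3(BJ)/def2-SVP in the gas phase lies 13.4 kcal/mol above the minimum at the reactant end of the path; C1-S6 measures 2.16 Å (bond order 0.60), C7-O8 measures 1.71 Å (0.70).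

Next comes the top of the climb. Where does the transition state lie? The transition state comes at 40% of the stretch of the path in which the bonds change. How far have C1-S6 and C7-O8 changed at that point? The two breaking bonds have made 53% of their change in bond order at the transition state, on average: by that measure (under 40% early, over 60% late) it is central; where it lies on the way, in per cent of the stretch, is another measure.

How high is the barrier that a chemist has to pay for? In the calculation the step costs an 18.3 kcal/mol barrier above the minimum at the reactant end of the path, in electronic energy at B3LYP-D3(BJ)/def2-SVP in the gas phase. Beside it stands a 23.1 kcal/mol barrier above the minimum at the reactant end of the path, in electronic energy at ωB97M-V/def2-TZVP//B3LYP-D3(BJ)/def2-SVP in the gas phase. The path has a single stage.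

Now back to C1 and S6, and to C7 and O8, on the other side of the transition state. 97% of the way along the stretch of the path in which the bonds change, the electronic energy at B3LYP-D3(BJ)/def2-SVP in the gas phase lies 8.4 kcal/mol above the minimum at the reactant end of the path; C1-S6 measures 2.75 Å (bond order 0.11), C7-O8 measures 2.65 Å (0.04). At 97% of that stretch the path is not yet at its end: the energy there lies 3.9 kcal/mol above the minimum at the product end of the path. The step carries a reaction energy of 4.5 kcal/mol between the minima at the two ends of the path, in electronic energy at B3LYP-D3(BJ)/def2-SVP in the gas phase.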